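Looking at `C(COc1ccc(c(C)c1)-c1nc2c(ccc(F)c2C)[nH]1)C[N:3](CCC[CH2:1][Br:6])C[C@H]1N(CCCC1)C>>C1CC[CH2:1][N+:3]1(CCCOc1ccc(c(c1)C)-c1[nH]c2ccc(c(c2n1)C)F)C[C@H]1N(CCCC1)C.[Br-:6]`, the forecaster thought about the charges: a neutral molecule would become a cation paired with a bromide anion. What happens here is a ring closure in which an amine drives out bromide from its own chain. In the reactant, N3 is bonded to three carbons, and one of its chains runs over four carbons to C1, which bears Br6. Two bonds change: N3-C1 forms and C1-Br6 breaks. The product holds a five-membered ring with a positively charged nitrogen in it.

The forecaster reasoned that in the gas phase the separation of charge would be paid for almost entirely by attraction within the ion pair. It expected this to make the barrier high. The forecaster pictured the bromide well detached at the saddle point. It expected the new bond to be fairly advanced, yet noticeably longer than in the finished ammonium ion. Several features should lower the cost. Bromide should leave readily, and the primary carbon should be easy to reach. The forecaster thought that the nitrogen and its three alkyl groups would help carry the positive charge. It judged that the tether would allow attack from the back, but it expected some cost because the three reacting atoms could not line up completely. From these points the forecaster inferred a value for the barrier and a length for each changing bond.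

The calculation comes next. Both energies and geometries come from the neural network potential OrbMol v2. Numbers mean gas-phase electronic energy, counted from the reactant-side minimum.

First, the height of the step. The ring closure carries a barrier that comes to 24.2 kcal/mol. The blind forecast of 24.0 kcal/mol for the barrier came out 0.2 kcal/mol too low. The balance of the whole step is a reaction energy that comes to -4.7 kcal/mol between the minima at either end, the products lying together as an ion pair. One initial conformer stands behind the barrier.

Now the two changing bonds at the transition state. The Wiberg bond orders were taken from GFN2-xTB. The transition state shows a bond order of 0.35 for N3-C1 in the transition state beside a bond order of 0.52 for C1-Br6.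

The bond lengths give the same two bonds in ångström. The reactant has C1-Br6 at 1.96 Å at the start of the path. The transition state has C1-Br6 of length 2.54 Å in the transition structure. The forecast of 2.55 Å for C1-Br6 ended up 0.01 Å too long.

The new bond remains. The ring of the product has N3-C1 of length 1.51 Å at the product end. The transition state has N3-C1 of length 2.02 Å at the transition state. The guess of 2.05 Å for N3-C1 ended up 0.03 Å too long. The potential was trained to match ωB97M-V in def2-TZVPD.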